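In `[O:1]=[C:2]=[CH:10][C:5](=[O:4])c1ccncc1` the ketene carbon C2 is doubly bonded to O1 and to C10. C10 carries one hydrogen and is joined to C5, and C5 bears the carbonyl oxygen O4 and the pyridine ring. In `[CH:8]#[CH:3]` the carbons C3 and C8 carry one hydrogen each and no other group. The reaction as drawn is `c1cc([C:5]([CH:10]=[C:2]=[O:1])=[O:4])ccn1.[CH:8]#[CH:3]>>c1cc(-[c:5]2[cH:10][c:2](=[O:1])[cH:3][cH:8][o:4]2)ccn1`.

The step drawn here, read from left to right, is a [4+2] cycloaddition of an alpha-oxoketene with an alkyne to a 4H-pyran-4-one.

Two bonds form, O4-C8 and C2-C3, and the new ring holds O4, C5, C10, C2, C3 and C8. In the same drawing O4-C5 and C10-C2 drop to single bonds, C3-C8 drops from a triple to a double bond, and C5-C10 rises to a double bond.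

From these structures the forecaster reasoned that C2 would be the natural site of attack. It expected the carbonyl at C5 and the pyridine ring to pull density away from C2. The forecaster judged O4 a weak nucleophile and acetylene a poor partner that would have to be dragged in by C2. C2-C3 should therefore develop before O4-C8, with the closure through O4 coming behind the transition state. The forecaster concluded that this second event would make the path run in two stages. The forecaster reasoned that the ring would still be open at the saddle point and that the transition state would be early. The forecaster expected the strong triple bond to push the barrier up, and it reasoned that the electrophilic ketene carbon would pull the barrier down.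

For the energies along the path, barriers are counted from the complex of the two partners; unless something else is named they are given in electronic energy, in the gas phase, at B3LYP-D3(BJ)/def2-SVP. For the bonds, by bond order is meant the Wiberg bond order in the IAO basis, by charge the IAO charge.

Take O4 with C8 and C2 with C3 on the climb. At 24% of the stretch of the path in which the bonds change the electronic energy at B3LYP-D3(BJ)/def2-SVP in the gas phase is 18.8 kcal/mol above the complex of the two partners, with O4-C8 at 2.24 Å (bond order 0.13), C2-C3 at 2.18 Å (0.24).

Where does the transition state lie? The transition state lies at 32% of the stretch of the path in which the bonds change. The blind forecast that the transition state would be early holds: the two forming bonds have made 24% of their change in bond order at the transition state, on average: by that measure (under 40% early, over 60% late) it is early; where it lies on the way, in per cent of the stretch, is another measure.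

How high is the barrier? The calculation arrives at a barrier in electronic energy above the complex of the two partners at ωB97M-V/def2-TZVP//B3LYP-D3(BJ)/def2-SVP in the gas phase that comes to 25.3 kcal/mol. Beside it stands a barrier in electronic energy above the complex of the two partners at B3LYP-D3(BJ)/def2-SVP in the gas phase that comes to 19.5 kcal/mol. The blind forecast of 26.0 kcal/mol for the barrier in electronic energy above the complex of the two partners at B3LYP-D3(BJ)/def2-SVP in the gas phase lies 6.5 kcal/mol over the calculated value.

In what sequence do C2-C3 and O4-C8 change? The blind forecast that C2-C3 would change before O4-C8 along the path has the numbers leaning in its favour: on the climb they put C2-C3 ahead, though not by enough on every measure for a firm call.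

And the shape of the path as a whole? The forecast that the path would run in two stages does not hold: along the path the bonds change in one stage.

Return now to the same two pairs, O4 with C8 and C2 with C3, at the far side of the stretch. At 96% of the stretch of the path in which the bonds change the electronic energy at B3LYP-D3(BJ)/def2-SVP in the gas phase is 41.4 kcal/mol below the complex of the two partners, with O4-C8 at 1.50 Å (bond order 0.98), C2-C3 at 1.51 Å (1.01). At 96% of that stretch the path is not yet at its end: the energy there lies 18.3 kcal/mol above the minimum at the product end of the path. The step has a -59.7 kcal/mol reaction energy in electronic energy between the minima at the two ends of the path at B3LYP-D3(BJ)/def2-SVP in the gas phase.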